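`c1(ccccc1)[C@@H]1N(C[CH2:1][N:7]([CH2:2]1)[C:5]([C:3]([CH3:6])(C)C)=[O:4])C(=O)Nc1ccc(cc1)OC`

A: On both sides of this step the piperazine ring, the urea on its far nitrogen, the phenyl on the ring carbon beside C2 and the tert-butyl group on C5 all stay in place, and every bond survives: `c1(ccccc1)[C@@H]1N(C[CH2:1][N:7]([CH2:2]1)[C:5]([C:3]([CH3:6])(C)C)=[O:4])C(=O)Nc1ccc(cc1)OC`

B: What moves, then?

A: The motion is a rotation around the bond from carbon to nitrogen in a tertiary amide.

B: That bond is C5-N7, between the carbonyl carbon and the ring nitrogen, and N7 holds C1 and C2 as its ring neighbours.

A: The origin of the energies and coordinates is OrbMol v2 (a neural network potential). Before those results came in, a forecast was made from the drawing alone.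

B: The forecaster saw the tert-butyl group on C5 pressing against whichever ring methylene lay on its side, and judged the start already strained, with the amide slightly twisted and its conjugation weakened. The forecaster reasoned that the saddle point, with the carbonyl plane roughly perpendicular to the mean plane of the ring, relieved much of that clash, which put the barrier well below that of an ordinary acetyl piperazine amide, while the urea across the ring counted for little. C2 lay beside the phenyl-bearing carbon and struck the forecaster as the more crowded neighbour, though a phenyl probably pushed axial by the urea muted that difference. In the forecaster's view the start, with C1 beside the tert-butyl group and C2 beside the small oxygen, was the better arrangement, and the end was judged to lie slightly higher. At the saddle point the forecaster pictured the nitrogen lone pair out of overlap with the carbonyl, leaving C5-N7 almost a single bond, stretched a little further by the acyl group.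

A: Where do C1 and C2 stand in the calculation?

B: In the first minimum C2 stands on the side of O4, and in the second minimum C1 does. At the saddle point C2 and C1 straddle the carbonyl plane and lean toward O4.

A: And the climb?

B: The measure is gas-phase electronic energy, from the starting form, if nothing else is said. The path passes through a saddle point 6.9 kcal/mol above the start in electronic energy and has a barrier of 6.3 kcal/mol in free energy at 298 K, Grimme's treatment of low modes. The barrier is that of one initial conformer. The guess for the barrier in electronic energy, 12.5 kcal/mol, proved 5.6 kcal/mol too high. That leaves 8.9 kcal/mol in electronic energy for the reverse step.

A: How do the two ends compare?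

B: Counted from the start, the final form is 2.0 kcal/mol lower in electronic energy. In free energy at 298 K the end lies at -2.4 kcal/mol against the start. The guess for end minus start in electronic energy, 0.6 kcal/mol, turned out 2.6 kcal/mol too high.

A: What happens along the axis?

B: C5-N7 is 1.44 Å at the saddle point, against 1.37 Å in the first minimum and 1.38 Å in the second minimum. On the axis at the saddle point the forecaster said 1.46 Å, which is 0.02 Å too long. The sum of the three bond angles at N7 is 360° in the first minimum, about 335° in the transition structure and 360° in the second minimum. C5-O4 is 1.22 Å in the first minimum, 1.20 Å at the transition state and 1.22 Å in the second minimum.

A: How far do the torsions travel?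

B: The dihedral angle O4-C5-N7-C1 goes from about 160° through 62° in the transition state to about 0°. The torsion O4-C5-N7-C2 is about -10° in the first minimum, -65° in the transition state and about 175° in the second minimum.

A: Does the tert-butyl group join in?

B: A turn about C5-C3 comes with the motion. The dihedral angle N7-C5-C3-C6 reads 58° in the transition structure, against about -5° in the first minimum and about 75° in the second minimum.

A: What stands behind those energies?

B: The potential approximates ωB97M-V/def2-TZVPD.

A: Which route stayed outside the calculation?

B: Only one of the two paths over the top was computed.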